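The bonds to change in `C[C@@H:6]1[C:2](=O)[CH2:3][CH2:8]1>>C[CH:6]=[C:2]=O.[CH2:3]=[CH2:8]` are C6-C8 and C3-C2, which break, and C6-C2 and C8-C3, which rise to double bonds. Two carbon-carbon bonds break and two carbon-carbon single bonds become double bonds: this pattern the step shares with the other members of its class, steps that start from one molecule, all from two public data sets, all recomputed alike. The sorting looks at the changing bonds and at which of them share an atom, at nothing beyond in the molecule; the members hold up to 10 non-hydrogen atoms. The reactant is a cyclobutanone with a methyl group on the ring carbon beside the carbonyl. Its four-membered carbon ring runs C2, C3, C8, C6 and back to C2. C2 is the carbonyl carbon, double-bonded to the oxygen and joined to C3 and C6. C6 bears the methyl group and one hydrogen and is the one stereocentre as drawn. C3 and C8 are methylene carbons with two hydrogens each. The two bonds that break, C6-C8 and C3-C2, share no atom. The ring opens into two molecules. One is methylketene, `C[CH:6]=[C:2]=O`, in which the new C6-C2 double bond gives C2 two double bonds and no hydrogen. The other is ethene, `[CH2:3]=[CH2:8]`, whose new double bond is C8-C3. At the saddle point the reacting atoms form a ring of four atoms. On geometries from B3LYP-D3(BJ)/def2-SVP throughout: electronic energies in the gas phase, with barriers from the minimum at the reactant end of the path. From B3LYP/def2-SVP to B3LYP-D3(BJ)/def2-SVP this step's barrier goes from 51.1 kcal/mol to 51.0 kcal/mol: by -0.1 kcal/mol. For that change the class's median is -0.5 kcal/mol over 67 steps computed alike; eight of ten lie between -1.0 kcal/mol and -0.1 kcal/mol; this step lies at the upper edge of that span. In the median the class hardly moves, by -0.5 kcal/mol: what matters is the allowance; for a next step of this class computed alike, add the class's median to its barrier at B3LYP/def2-SVP and allow 0.5 kcal/mol either way for the barrier at B3LYP-D3(BJ)/def2-SVP: eight of ten or more of the counted steps lay inside. If nothing is added, this step's barrier at B3LYP/def2-SVP is 0.1 kcal/mol off the one at B3LYP-D3(BJ)/def2-SVP; with the median added the sum reads 50.6 kcal/mol and misses by 0.4 kcal/mol: within the allowance; here the barrier at B3LYP/def2-SVP taken as it is lies nearer than the sum. This step belongs to the 67 steps counted.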